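At the reactant end of the path, every bond stands as drawn on the left of this reaction: `CC(C)[C:3](=[O:5])[C@:9](O)([O-:1])[CH:4]1OCCO1>>CC(C)[C@@:3]([O-:5])([C:9](O)=[O:1])[CH:4]1OCCO1`. As drawn, from left to right, this step is a 1,2-shift of a carbon group in the hydroxide adduct of an aliphatic 1,2-diketone, the migration step of the benzilic acid rearrangement. On the left, C9 has four neighbours: C3, C4, O1 and the oxygen of a hydroxyl group. O1 carries the negative charge. C3 has three neighbours: C9, O5 and the central carbon of an isopropyl group, and C3 and O5 share a double bond. The ring on the left has five members, two of them oxygen atoms, and it is drawn alike on both sides. C4 is the ring carbon between those two oxygen atoms, and it holds a hydrogen atom as well.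

On the right, C4 stands on C3, so C3 has four neighbours and C9 has three. One bond forms and one breaks: C4-C3 forms, C9-C4 breaks. C3-O5 drops to a single bond, and O5 then carries the negative charge. O1-C9 rises to a double bond, and C9 becomes the carbon of a carboxylic acid group that stands on C3. The isopropyl group stays on C3, and the hydroxyl group stays on C9. The net charge is the same on both sides.

Unless something else is named, barriers are counted from the minimum at the reactant end of the path and given in electronic energy, in a conductor-like polarizable continuum model of water, at B3LYP-D3(BJ)/ma-def2-SVP (with p functions on hydrogen); the geometries were optimised in that medium too. The bond orders are of Wiberg's kind, in the IAO basis. Along the path the bonds change in one stage.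

Do C9-C4 and C4-C3 change together, or one after the other? Along the path C9-C4 changes before C4-C3. In numbers, C9-C4 is half changed at 32% of the stretch of the path in which the bonds change, and C4-C3 is half changed at 61% of that stretch.

Where on the path does the transition state lie? 44% of that stretch lies before the transition state. By the bond orders, the two forming and breaking bonds have made 49% of their change in bond order at the transition state, on average: by that measure (under 40% early, over 60% late) it is central; where it lies on the way, in per cent of the stretch, is another measure.

At that saddle point the atoms to look at are C3, C4 and C9. At 44% of the stretch of the path in which the bonds change, the electronic energy at B3LYP-D3(BJ)/ma-def2-SVP (with p functions on hydrogen) in a conductor-like polarizable continuum model of water is 19.8 kcal/mol above the minimum at the reactant end of the path, with C4-C3 at 2.26 Å (bond order 0.27), C9-C4 at 2.18 Å (0.29). At the transition state, C9-C4 is further along than C4-C3. For the height of this saddle point the calculation gives a barrier of 19.8 kcal/mol above the minimum at the reactant end of the path, in electronic energy at B3LYP-D3(BJ)/ma-def2-SVP (with p functions on hydrogen) in a conductor-like polarizable continuum model of water, and beside it stands a barrier of 24.5 kcal/mol above the minimum at the reactant end of the path, in electronic energy at ωB97M-V/def2-TZVP//B3LYP-D3(BJ)/ma-def2-SVP (with p functions on hydrogen) in a conductor-like polarizable continuum model of water.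

The next bond to look at is C4-C3, with C9-C4 beside it. At 97% of the stretch of the path in which the bonds change, the electronic energy at B3LYP-D3(BJ)/ma-def2-SVP (with p functions on hydrogen) in a conductor-like polarizable continuum model of water is 4.8 kcal/mol above the minimum at the reactant end of the path, with C4-C3 at 1.69 Å (bond order 0.81), C9-C4 at 2.40 Å (0.03). At 97% of that stretch the path is not yet at its end: the energy there lies 9.7 kcal/mol above the minimum at the product end of the path. The step has a reaction energy of -4.9 kcal/mol between the minima at the two ends of the path, in electronic energy at B3LYP-D3(BJ)/ma-def2-SVP (with p functions on hydrogen) in a conductor-like polarizable continuum model of water.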